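The forecaster's first thought was that this should be a cycloaddition with both new bonds made in one go. The whole reaction, for my own reference, is `o1[cH:7][cH:8][cH:6][cH:9]1.C[C:4](C#N)=[CH2:2]>>C[C@@:4]1(C#N)[C@@H:9]2O[C@@H:7]([CH:8]=[CH:6]2)[CH2:2]1`. Reading it off the drawing: C7-C2 forms and C9-C4 forms, and a six-membered carbon ring with an oxygen bridge results. C2 is a methylene carbon. C4 carries a methyl group and a cyano group.

On the two new bonds, the forecaster reasoned that the unsubstituted methylene end would be the readier one to bond. It reasoned that the cyano group would polarise the double bond in the same sense. The carbon with the two substituents was expected to keep a greater distance from the ring at the saddle point. So the two forming bonds should come out unequal, with C9-C4 guessed as the stretched one.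

On the barrier, the forecaster argued that the five-membered ring would be a reluctant partner. It thought that one cyano group would help only moderately, and that the methyl group would add cost. On top of the electronic part it expected a penalty in free energy for making one molecule out of two.

On the position of the saddle point, the forecaster assumed that the reaction would be close to thermoneutral and that the bonds would be moderately formed there.

Now the calculation. Names to keep straight: partner A is `[cH:6]1[cH:8][cH:7]o[cH:9]1`, which bears C6, C7, C8 and C9, and partner B is `[CH2:2]=[C:4](C)C#N`, which bears C2 and C4. The reacting atoms form a ring of six atoms at the transition state, and the approach treated is the exo one. The saddle point has a single imaginary frequency of 508i cm-1, and the path has a single stage.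

Geometry comes next. The optimised structure has a C7-C2 distance of 1.93 Å at the transition state. The forecast of 2.15 Å for C7-C2 was 0.22 Å too long. For the other new bond I note a C9-C4 distance of 2.37 Å. As for that second length, the forecast of 2.50 Å for C9-C4 was 0.13 Å too long, which counts as a hit. For scale, the finished product shows a C7-C2 distance of 1.56 Å at the product end of the path and a C9-C4 distance of 1.60 Å.

A note on definitions: by bond order is meant the Wiberg bond order in the IAO basis, by charge the IAO charge, at B3LYP-D3(BJ)/def2-SVP. In these terms the bond order of C7-C2 at the transition state, 0.55, is larger than that of C9-C4, 0.30. Within the alkene, the computed structure keeps a C2-C4 bond order of 1.33 at the transition state, and the ring shows a C8-C6 bond order of 1.55. Charge moves as well: partner A has given up 0.17 e of charge at the transition state. The orbital energies go along with that direction, because the gap from the HOMO of partner B to the LUMO of partner A at B3LYP-D3(BJ)/def2-SVP, 7.9 eV, is larger than the gap from the HOMO of partner A to the LUMO of partner B at B3LYP-D3(BJ)/def2-SVP, 4.9 eV.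

How far along are the bonds? Individually, C7-C2 has covered 57% of the way to its product bond order at the transition state, and C9-C4 has covered 33% of the way to its product bond order. As a mean, the two forming bonds have made 45% of their change in bond order on average. The same analysis yields a synchronicity of 0.73 at the transition state. Position of the saddle point: the blind forecast that the transition state would be central holds: the transition state is central.

Energies at the end. The convention for these notes: energies are given in free energy (low modes after Grimme, 1 atm) at ωB97M-V/def2-TZVP//B3LYP-D3(BJ)/def2-SVP in the gas phase, unless something else is named, and a barrier is counted from the separated molecules. Splitting the electronic barrier into its parts, the 20.9 kcal/mol of electronic energy to distort partner A, the 15.4 kcal/mol of electronic energy to distort partner B and the electronic interaction energy of -18.5 kcal/mol between them add up to the barrier of 17.8 kcal/mol in electronic energy above the separated molecules at B3LYP-D3(BJ)/def2-SVP in the gas phase. Between the two distortion terms, the electronic distortion energy of partner A at B3LYP-D3(BJ)/def2-SVP in the gas phase, 20.9 kcal/mol, is larger than that of partner B, 15.4 kcal/mol. Medium check for the polar case: going from the gas phase to the SMD (solvation model based on density) continuum model of acetonitrile at B3LYP-D3(BJ)/def2-SVP, in electronic energy, lowers the barrier, counted from the separated molecules, by 2.2 kcal/mol. The overall balance is a reaction energy of 5.5 kcal/mol in free energy (low modes after Grimme, 1 atm) between the separate, relaxed molecules of the two sides at ωB97M-V/def2-TZVP//B3LYP-D3(BJ)/def2-SVP in the gas phase. What I want to remember is the climb itself, and for it the calculation finds a barrier in free energy (low modes after Grimme, 1 atm) above the separated molecules at ωB97M-V/def2-TZVP//B3LYP-D3(BJ)/def2-SVP in the gas phase that comes to 36.0 kcal/mol. The blind forecast of 32.0 kcal/mol for the barrier in free energy (low modes after Grimme, 1 atm) above the separated molecules at ωB97M-V/def2-TZVP//B3LYP-D3(BJ)/def2-SVP in the gas phase was 4.0 kcal/mol too low.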